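`CC[C:8]#[N+:6][N-:5]C.C[C:7](C1CC1)=[CH2:9]`

Start with what you can read off the drawing. C8 carries an ethyl group and N5 carries a methyl group, with N6 between them. In the other molecule, C7 bears a methyl group and a cyclopropyl group, while C9 is a bare methylene end. Here is the step as drawn: `CC[C:8]#[N+:6][N-:5]C.C[C:7](C1CC1)=[CH2:9]>>CC[C:8]1=[N:6][N:5](C)[CH2:9][C@@:7]1(C)C1CC1`. The step drawn here, read from left to right, is a 1,3-dipolar cycloaddition of a nitrile imine to an alkene.

What has to happen? C8-C7 forms, N5-C9 forms, C8-N6 drops from a triple to a double bond, and C7-C9 drops to a single bond. The product carries a ring of five atoms. Its atom C7 now has four carbon neighbours.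

What would you predict from that alone? The forecaster reasoned that a nitrile imine should add to an ordinary alkene with ease. It reasoned that this step would pair the two most substituted ends. The forecaster expected that pairing to push the barrier up. The forecaster expected two pi bonds to turn into two sigma bonds. It expected the loss of the dipole's charge separation to add to that gain. The forecaster reasoned that the new quaternary carbon would give part of that gain back.

Now to the calculation. Here the level is ωB97M-V/def2-TZVP//B3LYP-D3(BJ)/def2-SVP in the gas phase, energies are told in electronic energy and a barrier is measured from the separated molecules, save where something else is named. For this saddle point you get a barrier that comes to 8.4 kcal/mol above the separated molecules, in electronic energy at ωB97M-V/def2-TZVP//B3LYP-D3(BJ)/def2-SVP in the gas phase. The blind forecast of 17.0 kcal/mol for the barrier in electronic energy above the separated molecules at ωB97M-V/def2-TZVP//B3LYP-D3(BJ)/def2-SVP in the gas phase proved 8.6 kcal/mol too high.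

That figure is a bare electronic energy. What changes once vibration enters? Zero-point energy is the energy of vibration that a molecule keeps even at absolute zero. With that term in place you reach a barrier that comes to 9.4 kcal/mol above the separated molecules, in electronic energy with zero-point energy at ωB97M-V/def2-TZVP//B3LYP-D3(BJ)/def2-SVP in the gas phase. Go on to heat, and enthalpy brings a barrier that comes to 8.9 kcal/mol above the separated molecules, in enthalpy at ωB97M-V/def2-TZVP//B3LYP-D3(BJ)/def2-SVP in the gas phase. Free energy is the next stop, and there you read a barrier that comes to 22.4 kcal/mol above the separated molecules, in free energy (harmonic, 1 atm) at ωB97M-V/def2-TZVP//B3LYP-D3(BJ)/def2-SVP in the gas phase. What about the low modes? The treatment after Grimme brings a barrier that comes to 23.0 kcal/mol above the separated molecules, in free energy (low modes after Grimme, 1 atm) at ωB97M-V/def2-TZVP//B3LYP-D3(BJ)/def2-SVP in the gas phase. Then take the standard state. The harmonic route now gives a barrier that comes to 20.5 kcal/mol above the separated molecules, in free energy (harmonic, 1 M) at ωB97M-V/def2-TZVP//B3LYP-D3(BJ)/def2-SVP in the gas phase. The route after Grimme gives a barrier that comes to 21.1 kcal/mol above the separated molecules, in free energy (low modes after Grimme, 1 M) at ωB97M-V/def2-TZVP//B3LYP-D3(BJ)/def2-SVP in the gas phase.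

From where do you count? Move the start and you find a barrier that comes to 11.8 kcal/mol above the complex of the two partners, in electronic energy at ωB97M-V/def2-TZVP//B3LYP-D3(BJ)/def2-SVP in the gas phase. In free energy with the low modes after Grimme, the same start gives a barrier that comes to 14.3 kcal/mol above the complex of the two partners, in free energy (low modes after Grimme, 1 atm) at ωB97M-V/def2-TZVP//B3LYP-D3(BJ)/def2-SVP in the gas phase.

Where does the step lead? The step gives a reaction energy that comes to -69.4 kcal/mol between the separate, relaxed molecules of the two sides, in electronic energy at ωB97M-V/def2-TZVP//B3LYP-D3(BJ)/def2-SVP in the gas phase. The blind forecast of -52.0 kcal/mol for the reaction energy in electronic energy between the separate, relaxed molecules of the two sides at ωB97M-V/def2-TZVP//B3LYP-D3(BJ)/def2-SVP in the gas phase proved 17.4 kcal/mol too high. The path gives a reaction energy that comes to -66.0 kcal/mol between the minima at the two ends of the path, in electronic energy at ωB97M-V/def2-TZVP//B3LYP-D3(BJ)/def2-SVP in the gas phase. Next comes a reaction energy that comes to -58.9 kcal/mol between the minima at the two ends of the path, in electronic energy at B3LYP-D3(BJ)/def2-SVP in the gas phase.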